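Two bonds have to be made in `C=C[C:9]#[N+:5][O-:4].C[CH:1]=[S:3]>>C=C[C:9]1=[N:5][O:4][C@@H:1](C)[S:3]1`: C9-S3 and O4-C1. None is drawn as lost outright, yet bonds that stay change their drawn character. S3-C1 drops to a single bond. C9-N5 is drawn triple on the left and double on the right. The step drawn here, read from left to right, is a 1,3-dipolar cycloaddition of a nitrile oxide to a thiocarbonyl group.

Read the two partners atom by atom. In `C=C[C:9]#[N+:5][O-:4]`, C9 carries a vinyl group and is joined to N5, which is joined in turn to O4; the drawing places a formal positive charge on N5 and a formal negative charge on O4. In `C[CH:1]=[S:3]`, C1 carries a methyl group and a hydrogen and is double-bonded to S3.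

Read across the arrow, O4 ends up on C1 and S3 on C9. The drawn product `C=C[C:9]1=[N:5][O:4][C@@H:1](C)[S:3]1` therefore has a five-membered ring made of C9, N5, O4, C1 and S3, with the vinyl group still on C9 and the methyl group still on C1. Its formal charges are gone: N5 and O4 are neutral as drawn.

What is open is the course of the step between these drawings: its height, the place of its transition state, and the progress of the forming bonds at that place. Unless something else is named, an energy here is an electronic energy at B3LYP-D3(BJ)/def2-SVP in the gas phase, and a barrier is counted from the complex of the two partners. For the bonds, bond orders are Wiberg bond orders in the IAO basis and charges are IAO charges.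

The distances to look at are C9-S3 and O4-C1, the two contacts that become ring bonds. 3% into the stretch of the path in which the bonds change, the electronic energy at B3LYP-D3(BJ)/def2-SVP in the gas phase stands at 3.0 kcal/mol above the complex of the two partners; C9-S3 is 2.85 Å long (bond order 0.06), O4-C1 is 2.62 Å long (0.07).

Where does the transition state lie? The transition state comes at 35% of the stretch of the path in which the bonds change.

How high does it stand? The calculation gives the step a 6.6 kcal/mol barrier in electronic energy above the complex of the two partners at B3LYP-D3(BJ)/def2-SVP in the gas phase. Beside it stands an 8.1 kcal/mol barrier in electronic energy above the complex of the two partners at ωB97M-V/def2-TZVP//B3LYP-D3(BJ)/def2-SVP in the gas phase.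

How far have C9-S3 and O4-C1 come in bond order at that point? The two forming bonds have made 24% of their change in bond order at the transition state, on average: by that measure (under 40% early, over 60% late) it is early; where it lies on the way, in per cent of the stretch, is another measure. The path has a single stage.

The atoms to look at next are C9, S3, O4 and C1, whose ring closure is drawn on the right. 76% into the stretch of the path in which the bonds change, the electronic energy at B3LYP-D3(BJ)/def2-SVP in the gas phase stands at 11.6 kcal/mol below the complex of the two partners; C9-S3 is 2.07 Å long (bond order 0.79), O4-C1 is 1.82 Å long (0.67). At 76% of that stretch the path is not yet at its end: the energy there lies 23.1 kcal/mol above the minimum at the product end of the path. The step comes out with a -34.7 kcal/mol reaction energy in electronic energy between the minima at the two ends of the path at B3LYP-D3(BJ)/def2-SVP in the gas phase. On the same geometries the more reliable ωB97M-V/def2-TZVP gives this step a reaction energy of -44.2 kcal/mol.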